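Start with what sits on the reacting atoms: a hydrogen on each end of one molecule, and a methyl group and a phenyl group on the two ends of the other, as drawn in `[CH:1]#[N+:5][NH-:7].C[C:8]#[C:6]c1ccccc1>>C[c:8]1[nH:7][n:5][cH:1][c:6]1-c1ccccc1`. The step drawn here, read from left to right, is a 1,3-dipolar cycloaddition of a nitrile imine to an alkyne.

The nitrile imine is `[CH:1]#[N+:5][NH-:7]`, a chain of three heavy atoms: C1, N5 and N7. C1 carries one hydrogen and is joined to N5 by a triple bond. N5 carries no hydrogen and bears the formal positive charge. N7 carries one hydrogen, bears the formal negative charge and is joined to N5 by a single bond. No other group stands on any of these three atoms.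

The alkyne is `C[C:8]#[C:6]c1ccccc1`. Its triple bond runs between C6 and C8. C8 bears the methyl group, C6 bears the phenyl group, and neither of the two carbons carries a hydrogen. The two ends of the alkyne differ, and so do the two ends of the nitrile imine, so two ways of joining them can be drawn. The reaction here is the one that pairs C1 with C6 and N7 with C8.

Two bonds form. C1-C6 forms between the carbon end of the nitrile imine and the alkyne carbon with the phenyl group. N7-C8 forms between the nitrogen end and the alkyne carbon with the methyl group. In the same step, C1-N5 drops from a triple to a double bond as drawn, and C6-C8 drops from a triple to a double bond as drawn. N5 and N7 stay bonded to each other.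

The product, `C[c:8]1[nH:7][n:5][cH:1][c:6]1-c1ccccc1`, has a new five-membered ring of three carbons and two neighbouring nitrogens, and both formal charges are gone. C1 and N7 each keep their hydrogen, C6 keeps the phenyl group and C8 keeps the methyl group.

Both barriers count from the separated molecules, at B3LYP-D3(BJ)/def2-SVP, with geometries and harmonic frequencies of that level, as ideal gases at 298.15 K and 1 atm each; in this class two molecules meet at the saddle point. The Gibbs free energy of activation is the electronic barrier plus the changes in zero-point energy and thermal enthalpy, plus the entropy term, which is minus the temperature times the change in entropy. In electronic energy 8.6 kcal/mol, in free energy 21.8 kcal/mol: this reaction's correction comes to +13.2 kcal/mol. The entropy term alone comes to +12.7 kcal/mol: at the saddle point two molecules move as one unit, and free motion has turned into vibration. 108 reactions counted for the class: a median correction of +12.3 kcal/mol, four in five between +11.3 kcal/mol and +13.9 kcal/mol; here it lies inside that range. Among these reactions a correction of +12.3 kcal/mol brought the electronic barrier to the one in free energy, within a margin of 1.6 kcal/mol, in at least four cases in five. This reaction's own sum, 20.9 kcal/mol, misses the computed 21.8 kcal/mol by 0.9 kcal/mol: inside the margin.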